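The ring of atoms in which the bonds change can be read off the reaction as drawn: `CS(=O)(=O)[N:2]=[N+:7]=[N-:9].C1CC([CH:3]=[CH2:5])C1>>CS(=O)(=O)[N:2]1[N:7]=[N:9][C@H:3](C2CCC2)[CH2:5]1`. Five atoms make up that ring at the transition state: N2, N7 and N9 of the nitrogen chain, and C3 and C5 of the vinyl group. N2 carries the sulfonyl group. C3 carries the four-membered carbon ring, and C5 is the methylene end. The step drawn here, read from left to right, is a 1,3-dipolar cycloaddition of an azide to an alkene. Two bonds form, N2-C5 and N9-C3. C5-C3 drops to a single bond, and so does N2-N7. A ring of five atoms stands in the product, with the sulfonyl group still on N2 and the four-membered ring still on C3.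

A sceptic stops here and asks what has to be known before anyone quotes a barrier. How high does the saddle point stand, and counted from where? Does that figure stay put when the method changes on the same geometries? Does it stay put in a surrounding medium? And where does the step end?

The terms come first: the level is ωB97M-V/def2-TZVP//B3LYP-D3(BJ)/def2-SVP in the gas phase, the energies are given in electronic energy and a barrier is counted from the separated molecules, unless something else is named. On those terms the saddle point stands at an 18.8 kcal/mol barrier above the separated molecules, in electronic energy at ωB97M-V/def2-TZVP//B3LYP-D3(BJ)/def2-SVP in the gas phase.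

Is that figure tied to the method? The test holds the structures still and changes only the energy evaluation: with the saddle point and the minima on both sides kept as optimised at B3LYP-D3(BJ)/def2-SVP, the barrier in electronic energy above the separated molecules in the gas phase comes to 10.9 kcal/mol at B3LYP-D3(BJ)/def2-SVP, 10.2 kcal/mol at B3LYP-D3(BJ)/6-31G(d), 16.0 kcal/mol at PBE0-D3(BJ)/def2-TZVP, 15.7 kcal/mol at ωB97X-D/def2-SVP and 18.8 kcal/mol at ωB97M-V/def2-TZVP.

What does each departure from the geometry's own level amount to? With the functional kept and the basis set changed, from B3LYP-D3(BJ)/def2-SVP to B3LYP-D3(BJ)/6-31G(d)//B3LYP-D3(BJ)/def2-SVP the barrier, counted from the separated molecules, moves by 0.7 kcal/mol: the two values count as about the same; both barriers are in electronic energy in the gas phase. With another functional and a new basis set, from B3LYP-D3(BJ)/def2-SVP to PBE0-D3(BJ)/def2-TZVP//B3LYP-D3(BJ)/def2-SVP the barrier, counted from the separated molecules, rises by 5.1 kcal/mol; both barriers are in electronic energy in the gas phase. With another functional on the same basis set, from B3LYP-D3(BJ)/def2-SVP to ωB97X-D/def2-SVP//B3LYP-D3(BJ)/def2-SVP the barrier, counted from the separated molecules, rises by 4.8 kcal/mol; both barriers are in electronic energy in the gas phase.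

Does a surrounding medium alter the count? In a first model, the barrier, counted from the separated molecules, rises by 1.8 kcal/mol on the way from the gas phase into a conductor-like polarizable continuum model of acetonitrile, at B3LYP-D3(BJ)/def2-SVP, in electronic energy. In a second model, the barrier, counted from the separated molecules, moves by 0.4 kcal/mol on the way from the gas phase into the SMD (solvation model based on density) continuum model of acetonitrile, at B3LYP-D3(BJ)/def2-SVP, in electronic energy: the two values count as about the same. For a different solvent, the barrier, counted from the separated molecules, moves by 0.1 kcal/mol on the way from the gas phase into the SMD (solvation model based on density) continuum model of toluene, at B3LYP-D3(BJ)/def2-SVP, in electronic energy: the two values count as about the same.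

That leaves the end of the step. The step shows a reaction energy of -21.8 kcal/mol between the minima at the two ends of the path, in electronic energy at B3LYP-D3(BJ)/def2-SVP in the gas phase. The step ends with a reaction energy of -26.9 kcal/mol between the minima at the two ends of the path, in electronic energy at ωB97M-V/def2-TZVP//B3LYP-D3(BJ)/def2-SVP in the gas phase.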